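For the step `C[S@@:9]([CH2:3][C:8](Cl)=[CH2:1])=[N:4]C(=O)c1cccc(F)c1>>C[S:9][N:4](C(=O)c1cccc(F)c1)[CH2:1][C:8](Cl)=[CH2:3]`, what barrier does each level of theory assign to its saddle point, and how far does each number stand from the barrier at the level of the geometry?

C1-N4 has to form and C3-S9 has to break. As drawn, from left to right, this step is a [2,3] rearrangement of an allyl sulfilimine to an N-allyl sulfenamide.

The drawn structures give the rest of the bookkeeping. In the reactant, the sulfur S9 carries a methyl group, the chain through C3 and a double bond to N4, and N4 carries the fluorobenzoyl group. The chain runs from C3 to C8, which bears the chlorine, and ends in the methylene carbon C1, joined to C8 by a double bond. In the product, S9 keeps its methyl group and its link to N4, and the sulfur-nitrogen bond is drawn single. N4 now holds three groups: the sulfur, the fluorobenzoyl group and C1. C1-C8 drops to a single bond, and C8-C3 rises to a double bond. The chain has therefore changed ends: it was tied to sulfur through C3 and is tied to nitrogen through C1, with C3 as the new methylene end.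

The saddle point and the minima on both sides were optimised at B3LYP-D3(BJ)/def2-SVP in the gas phase. Every other level here is a single point on those geometries. How high is the barrier at the geometry's own level? What do the single points give for the same saddle point? What reaction energy belongs to each level? And how large is each shift?

For the numbers that come now, energies are given in electronic energy at B3LYP-D3(BJ)/def2-SVP in the gas phase and a barrier is counted from the reactant at its lowest located minimum, unless something else is named.

The geometry's own level gives a barrier of 15.3 kcal/mol at B3LYP-D3(BJ)/def2-SVP in the gas phase, in electronic energy, above the reactant at its lowest located minimum. The single points are taken one functional after another and, inside a functional, one basis set after another. The first of them yields a barrier of 22.0 kcal/mol at M06-2X/6-311+G(d,p)//B3LYP-D3(BJ)/def2-SVP in the gas phase, in electronic energy, above the reactant at its lowest located minimum. With the other basis set of that pair, the saddle point carries a barrier of 25.1 kcal/mol at M06-2X/def2-TZVP//B3LYP-D3(BJ)/def2-SVP in the gas phase, in electronic energy, above the reactant at its lowest located minimum. The third single point turns to another functional, on the basis set of the first, and comes to a barrier of 22.7 kcal/mol at ωB97X-D/6-311+G(d,p)//B3LYP-D3(BJ)/def2-SVP in the gas phase, in electronic energy, above the reactant at its lowest located minimum.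

Now the reaction energies, in the same order of levels. The geometry's own level has a -22.2 kcal/mol reaction energy at B3LYP-D3(BJ)/def2-SVP in the gas phase, in electronic energy, between the reactant and the product, each at its lowest located minimum. The first single point has a -20.6 kcal/mol reaction energy at M06-2X/6-311+G(d,p)//B3LYP-D3(BJ)/def2-SVP in the gas phase, in electronic energy, between the reactant and the product, each at its lowest located minimum. The second has a -16.2 kcal/mol reaction energy at M06-2X/def2-TZVP//B3LYP-D3(BJ)/def2-SVP in the gas phase, in electronic energy, between the reactant and the product, each at its lowest located minimum. The third has a -20.3 kcal/mol reaction energy at ωB97X-D/6-311+G(d,p)//B3LYP-D3(BJ)/def2-SVP in the gas phase, in electronic energy, between the reactant and the product, each at its lowest located minimum.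

That leaves the shifts of the barrier against the geometry's own level, once again in the same order. For the first single point, from B3LYP-D3(BJ)/def2-SVP to M06-2X/6-311+G(d,p)//B3LYP-D3(BJ)/def2-SVP the barrier, counted from the reactant at its lowest located minimum, rises by 6.7 kcal/mol; both barriers are in electronic energy in the gas phase. For the second, from B3LYP-D3(BJ)/def2-SVP to M06-2X/def2-TZVP//B3LYP-D3(BJ)/def2-SVP the barrier, counted from the reactant at its lowest located minimum, rises by 9.8 kcal/mol; both barriers are in electronic energy in the gas phase. For the third, from B3LYP-D3(BJ)/def2-SVP to ωB97X-D/6-311+G(d,p)//B3LYP-D3(BJ)/def2-SVP the barrier, counted from the reactant at its lowest located minimum, rises by 7.4 kcal/mol; both barriers are in electronic energy in the gas phase.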